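Notes on one step, for later. What the forecaster could see: the structures, the bonds that change, the level, the medium and what was asked. What it could not see: any number from the calculation.

The reaction as drawn: `CCC(=O)[N-:6][N+:9](C)=[CH2:7].CS[C:5]#[C:8]C>>CCC(=O)[N:6]1[N:9](C)[CH2:7][C:5](SC)=[C:8]1C`.

As drawn, from left to right, this step is a 1,3-dipolar cycloaddition of an azomethine imine to an alkyne.

Partner A is `[CH2:7]=[N+:9](C)[N-:6]C(=O)CC`, which bears N6, C7 and N9, and partner B is `C[C:8]#[C:5]SC`, which bears C5 and C8.

Reading the drawing first. N6 carries the formal negative charge and bears the acyl group. N9 carries the formal positive charge, bears a methyl group and is double-bonded to the methylene end C7. In partner B, C5 bears the methylthio group and C8 bears a methyl group. Two bonds form, C7-C5 and N6-C8. C7-N9 drops to a single bond. C5-C8 is drawn triple in partner B and double in the product. The product has a five-membered ring.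

Now the forecast. The forecaster pictured C7 as the electrophilic end of the dipole and N6 as the nucleophilic end. It thought the methylthio group would raise the occupied orbitals of partner B, and it thought the acyl group would lower the unoccupied orbital of partner A. The forecaster reasoned that the nucleophilic N6 would be aimed at the donor-enriched C8. It judged the electronic match on this path to be modest, and it expected the barrier to sit above that of the best-matched case. The forecaster expected C7-C5 to be the shorter of the two forming bonds at the transition state, since C7 should be the most electrophilic site. It reasoned that both lengths would stay above the product values. The forecaster concluded that the transition state would be central.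

On to the calculation, where the path has a single stage. The optimised saddle point shows C7-C5 measuring 2.21 Å at the transition state; the forecast of 2.20 Å for C7-C5 is 0.01 Å shorter than the calculated value and counts as a hit.

The same structure shows N6-C8 measuring 2.39 Å. The forecast of 2.40 Å for N6-C8 is 0.01 Å longer than the calculated value and counts as a hit.

For scale, the finished ring has C7-C5 measuring 1.51 Å at the product end of the path and N6-C8 measuring 1.41 Å.

Lengths alone leave the bonding open, so next come the bond orders. By bond order is meant the Wiberg bond order in the IAO basis, by charge the IAO charge, at B3LYP-D3(BJ)/def2-SVP. The new bonds carry a bond order of 0.30 for C7-C5 at the transition state and a bond order of 0.22 for N6-C8. The multiple bonds of the two partners stand at a bond order of 1.45 for C7-N9 and a bond order of 2.39 for C5-C8.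

How far has each new bond come? C7-C5 stands at 30% of its change in bond order, and N6-C8 stands at 21% of its change in bond order. On average the two forming bonds stand at 25% of their change in bond order, and the structure has a synchronicity of 0.81 at the transition state. The blind forecast that the transition state would be central does not hold: the transition state is early.

On the frontier orbitals, the gap from the HOMO of partner A to the LUMO of partner B at B3LYP-D3(BJ)/def2-SVP, 6.2 eV, is larger than the gap from the HOMO of partner B to the LUMO of partner A at B3LYP-D3(BJ)/def2-SVP, 4.1 eV.

Now the energies. Unless something else is named, barriers are counted from the complex of the two partners and given in electronic energy, in the gas phase, at PBE0-D3(BJ)/def2-TZVP//B3LYP-D3(BJ)/def2-SVP. Reaching the saddle-point shapes takes 11.9 kcal/mol of electronic energy to distort partner A into its transition-state shape at B3LYP-D3(BJ)/def2-SVP in the gas phase. Partner B needs 10.9 kcal/mol of electronic energy to distort partner B into its transition-state shape at B3LYP-D3(BJ)/def2-SVP in the gas phase. Opposite these stands an electronic interaction energy of -15.9 kcal/mol between the two distorted partners at the transition state at B3LYP-D3(BJ)/def2-SVP in the gas phase.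

As a check on the medium, the barrier, counted from the separated molecules, rises by 2.1 kcal/mol on the way from the gas phase into the SMD (solvation model based on density) continuum model of acetonitrile, at B3LYP-D3(BJ)/def2-SVP, in electronic energy. The barrier, counted from the separated molecules, rises by 1.1 kcal/mol on the way from the gas phase into the SMD (solvation model based on density) continuum model of toluene, at B3LYP-D3(BJ)/def2-SVP, in electronic energy.

The step as a whole comes with a reaction energy that comes to -57.6 kcal/mol in electronic energy between the minima at the two ends of the path at PBE0-D3(BJ)/def2-TZVP//B3LYP-D3(BJ)/def2-SVP in the gas phase.

Last question, how high the saddle point stands: on the geometries optimised at B3LYP-D3(BJ)/def2-SVP, the saddle point's and those of the minima on both sides, the barrier in electronic energy above the complex of the two partners in the gas phase comes to 11.9 kcal/mol at B3LYP-D3(BJ)/def2-SVP, 16.1 kcal/mol at M06-2X/def2-TZVP, 14.8 kcal/mol at ωB97M-V/def2-TZVP, 15.4 kcal/mol at ωB97X-D/6-311+G(d,p) and 12.0 kcal/mol at PBE0-D3(BJ)/def2-TZVP.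

The blind forecast of 22.0 kcal/mol for the barrier in electronic energy above the complex of the two partners at PBE0-D3(BJ)/def2-TZVP//B3LYP-D3(BJ)/def2-SVP in the gas phase lies 10.0 kcal/mol over the calculated value.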